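`COC(=O)[C:9]#[N+:4][S-:6].c1coc([C:5]#[N:2])n1`

Which bonds have to be made here, C9-N2 and S6-C5, and is any bond broken? Look at the reaction as drawn: `COC(=O)[C:9]#[N+:4][S-:6].c1coc([C:5]#[N:2])n1>>COC(=O)[c:9]1[n:4][s:6][c:5](-c2ncco2)[n:2]1`. As drawn, from left to right, this step is a 1,3-dipolar cycloaddition of a nitrile sulfide to a cyano group.

Take the left-hand molecule first, `COC(=O)[C:9]#[N+:4][S-:6]`. What do you see? A chain of three atoms: C9 triply bonded to N4, and N4 bonded to S6. N4 carries the formal positive charge and S6 the formal negative one, and on C9 you find a methyl ester group. Now the partner, `[N:2]#[C:5]c1ncco1`. It is an oxazole ring with a cyano group on the ring carbon between its oxygen and its nitrogen. C5 is the cyano carbon and N2 the cyano nitrogen, and the two are triply bonded. Which atom bonds to which? C9 bonds to N2, and S6 bonds to C5. You count two bonds that form, and none that breaks as drawn. The triple bonds C9-N4 and N2-C5 each end up as bonds of a new ring. What is new in the product, `COC(=O)[c:9]1[n:4][s:6][c:5](-c2ncco2)[n:2]1`? You get a neutral five-membered ring of C9, N4, S6, C5 and N2, with the ester group on C9 and the oxazole ring on C5.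

The two barriers told here count from the separated molecules; in this class two molecules meet at the saddle point; all at B3LYP-D3(BJ)/def2-SVP, geometries and harmonic frequencies too, as ideal gases at 298.15 K and 1 atm each. A free energy of activation holds more than the electronic barrier: the changes in zero-point energy and thermal enthalpy, and the entropy change times minus the temperature. +12.4 kcal/mol: that is the correction of this step, whose barrier is 3.2 kcal/mol in electronic energy and 15.6 kcal/mol in free energy. Taken alone the entropy term amounts to +12.1 kcal/mol; joining two freely moving molecules into one unit at the saddle point trades translation and rotation for vibration. Four in five of 38 counted steps of the class show a correction from +11.8 kcal/mol to +13.9 kcal/mol, median +12.7 kcal/mol; this step's correction lies inside that range. The class's lesson for a further step: electronic barrier plus 12.7 kcal/mol for the barrier in free energy; a margin of 1.2 kcal/mol covered at least four in five counted steps. Checked on this step itself: 15.9 kcal/mol from the rule, 15.6 kcal/mol from the calculation, a distance of 0.3 kcal/mol, inside the margin.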